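`O=[C:2]1[CH:9]=[C:6](F)[C@H:3]1Cl`

The bonds that have to be made and broken lie among four carbon atoms, C2, C3, C6 and C9, in the reaction `O=[C:2]1[CH:9]=[C:6](F)[C@H:3]1Cl>>O=[C:2]=[CH:9]/[C:6](F)=[CH:3]\Cl`. C2-C3 breaks. C2-C9 rises to a double bond. C6-C3 rises to a double bond. C9-C6 drops to a single bond. As drawn, from left to right, this step is an electrocyclic ring opening of a cyclobutenone to a vinylketene.

No pair of atoms that stands apart in the reactant is newly joined in the product: every carbon-carbon link of the open chain is already present in the ring. The two structures are isomers, and the account of the step is an account of one lost link and three links of altered order.

The reactant is a four-membered ring of carbon atoms, closed in the sequence C2, C9, C6, C3 and back to C2. C2 is the carbonyl carbon of the ring. It bears the oxygen atom by a double bond and carries no hydrogen. C9 stands next to C2, bears one hydrogen and shares the ring's double bond with C6. C6 bears a fluorine atom and no hydrogen. C3 is the one saturated carbon of the ring and the one stereocentre as drawn, and it bears a chlorine atom and one hydrogen. The bond that breaks therefore joins the carbonyl carbon to the chlorine-bearing carbon, and the fluorine atom sits on the ring neighbour of C3.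

The product is an open chain with no ring. C2 stands at one end, with double bonds to the oxygen atom and to C9, and these make up the ketene unit. The carbon-oxygen double bond is drawn on both sides of the reaction. C9 still bears its hydrogen and is joined to C6. C6 still bears the fluorine atom and is now doubly bonded to C3. C3 stands at the other end of the chain, with its chlorine atom and its hydrogen, and it is a stereocentre no longer.

A bond's progress is the share made of its change in Wiberg bond order from end to end of the path; the energies, electronic, in the gas phase, at B3LYP-D3(BJ)/def2-SVP, count from the minimum at the reactant end of the path. 27.4 kcal/mol up to the saddle point, -5.3 kcal/mol from end to end of the path. The saddle point has C2-C3 at 2.15 Å (bond order 0.38). 61%: so far the breaking bond has come at the saddle point; over 632 steps of the class, computed alike, the median is 59%, and the middle eight tenths run from 56% to 63%: this step lies inside that span. Of these steps the half with a reaction energy of -1.5 kcal/mol or under has its saddle points at a median of 58%, the other half at 60%: in this class the bonds have come less far at the saddle points of the steps with the lower reaction energies; this step is of the half with the lower reaction energies. Three classes computed alike, in the order of their median reaction energies, each with that median and with the median of how far the bonds have come at its saddle points: 78 steps of the kind a Diels-Alder reaction with an alkyne as the dienophile: -54.9 kcal/mol, 29%; 36 steps of the kind a transfer of two hydrogens from an amine borane to an imine: -19.1 kcal/mol, 38%; this step's own class, 632 steps: -1.5 kcal/mol, 59%.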